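`O=C1CC[N+:4](=[CH2:5])[N-:6]1.COC[C:7]#[CH:3]>>COC[C:7]1=[CH:3][CH2:5][N:4]2CCC(=O)[N:6]21`

`O=C1CC[N+:4](=[CH2:5])[N-:6]1.Br[C:7]#[CH:3]>>O=C1CC[N:4]2[CH2:5][CH:3]=[C:7](Br)[N:6]12`

As drawn, from left to right, either reaction is a 1,3-dipolar cycloaddition of an azomethine imine to an alkyne.

What stays the same in the methoxymethyl member and the bromo member is the azomethine imine, a five-membered ring of N4, N6, a carbonyl carbon and two methylene carbons. N6 is bonded to the carbonyl carbon and carries the formal negative charge. N4 carries the formal positive charge and a double bond to the exocyclic methylene carbon C5. The partner in each member is a terminal alkyne, with hydrogen on C3 and the varied group on C7. In both reactions two bonds form: C5-C3 and N6-C7. In the same step C5-N4 drops to a single bond and C3-C7 drops to a double bond. The one group that is changed stands directly on C7, an atom of a new bond: the methoxymethyl member has a methylene carbon there, joined through oxygen to a methyl group, and the bromo member has a bromine atom there. Each product is a neutral bicycle: a new five-membered ring of N4, C5, C3, C7 and N6 shares both nitrogens with the original ring, which keeps its carbonyl group. In each product the changed group stands on the ring carbon bonded to N6.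

Which barrier is the lower is said only for gaps over 1.0 kcal/mol; the numbers compared are electronic energies at B3LYP-D3(BJ)/def2-SVP; the zero of both barriers is the separated molecules; the geometries come from the gas phase for both media. The methoxymethyl member comes to a barrier of 2.7 kcal/mol in the gas phase, the bromo member to one of 5.5 kcal/mol: the methoxymethyl member has the lower barrier, by 2.8 kcal/mol. The methoxymethyl member's barrier stands at 7.9 kcal/mol and the bromo member's at 9.1 kcal/mol in a conductor-like polarizable continuum model of acetonitrile: the methoxymethyl member has the lower barrier, by 1.2 kcal/mol. Set against the gas phase, the conductor-like model of acetonitrile moves the methoxymethyl member's barrier by +5.2 kcal/mol and the bromo member's by +3.6 kcal/mol; the gap between the two, counted as the bromo member's barrier less the methoxymethyl member's, changes from +2.8 kcal/mol to +1.2 kcal/mol, by 1.6 kcal/mol. Among 150 counted pairs that 171 reactions of the class form, a gap moves by 0.6 kcal/mol in the median where a barrier moves by 3.3 kcal/mol (sizes alone), and by 1.2 kcal/mol or less in eight pairs of ten; the order that is called in the gas phase, in 104 pairs, stands in the conductor-like model of acetonitrile in 83, is turned round in none and is too close to call in 21; this pair is among those counted. Should a further pair of this class come up, carry the gap over from the gas phase to the conductor-like model of acetonitrile unchanged and allow 1.2 kcal/mol, which covers eight cases of ten; a barrier by itself moves by 3.3 kcal/mol in the median, at least twice as far as a gap (0.6 kcal/mol); what is counted is what the change of medium does to a pair's gap, not the error of the continuum model. Worked on this pair: a move of 1.6 kcal/mol, beyond the allowance of 1.2 kcal/mol; the pair's order holds: the methoxymethyl member has the lower barrier in the gas phase and in the conductor-like model of acetonitrile.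

How often such an estimate holds was counted on some computed cases of the class; for further cases it may hold less often.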